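`CC(C)(C)[C:3]1=[CH:8][CH:4]=[CH:5][CH2:7][S:2](=O)(=O)[CH2:6]1>>CC(C)(C)[C:3](/[CH:8]=[CH:4]\[CH:5]=[CH2:7])=[CH2:6].O=[S:2]=O`

`CO[C:3]1=[CH:8][CH:4]=[CH:5][CH2:7][S:2](=O)(=O)[CH2:6]1>>CO[C:3](/[CH:8]=[CH:4]\[CH:5]=[CH2:7])=[CH2:6].O=[S:2]=O`

As drawn, from left to right, either reaction is a cheletropic loss of sulfur dioxide from a 2,7-dihydrothiepine 1,1-dioxide to a hexa-1,3,5-triene whose middle double bond is cis along the chain. The tert-butyl member and the methoxy member share one framework: a seven-membered ring of six carbon atoms and one sulfur atom, the sulfur bearing two oxygen atoms. Within that ring, S2 is bonded to the methylene carbons C6 and C7, and the carbon chain runs from C6 through C3, C8, C4 and C5 to C7. C8-C3 and C5-C4 are the two double bonds as drawn. In either member, two bonds break, C7-S2 and C6-S2, and no new bond joins two atoms that were unbonded in the ring. The sulfur departs with its two oxygen atoms as sulfur dioxide. In the carbon chain that remains, C7-C5, C4-C8 and C3-C6 each rises to a double bond, while C5-C4 and C8-C3 each drops to a single bond. The open triene keeps all six ring carbons, with C6 and C7 as its methylene ends. The one group that is changed stands on C3: a tert-butyl group in the tert-butyl member, and a methoxy group, bound through its oxygen, in the methoxy member. C3 has no bond to sulfur and sits next to C6, an atom that loses one.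

Each structure is optimised at B3LYP-D3(BJ)/def2-SVP, and the harmonic frequencies are computed on it at the same level; every barrier below is computed at B3LYP-D3(BJ)/def2-SVP in the gas phase; two barriers that lie 1.0 kcal/mol or less apart count as too close to call; both members' barriers are counted from the reactant at its lowest located minimum; the free energies are for 298.15 K, each molecule taken as an ideal gas at 1 atm. In electronic energy the calculation gives 20.2 kcal/mol for the tert-butyl member and 17.4 kcal/mol for the methoxy member, a gap of 2.8 kcal/mol with the methoxy member as the lower. In free energy the barrier is 16.7 kcal/mol for the tert-butyl member and 14.6 kcal/mol for the methoxy member; between the two lies a gap of 2.1 kcal/mol, the methoxy member being the lower. With the change of the kind of energy the tert-butyl member's barrier moves by -3.5 kcal/mol and the methoxy member's by -2.8 kcal/mol; the gap between the two, counted as the methoxy member's barrier less the tert-butyl member's, changes from -2.8 kcal/mol to -2.1 kcal/mol, by 0.7 kcal/mol. With 128 pairs of 92 reactions of this class counted, the same change of the kind of energy moves a barrier by 4.3 kcal/mol in the median and a pair's gap by 0.4 kcal/mol, sizes without sign; eight of ten gaps move by 0.8 kcal/mol or less; among the 67 pairs with a called gap in electronic energy the order is the same in free energy for 53, the other way round for none and too close to call for 14; the count takes in this pair too. Turning to a further pair of the class, the gap in electronic energy stands for the gap in free energy, give or take 0.8 kcal/mol in eight cases of ten; the barriers themselves move at least twice as far: 4.3 kcal/mol in the median against 0.4 kcal/mol; how true the harmonic treatment is lies outside these numbers. Worked on this pair: a move of 0.7 kcal/mol, within the allowance of 0.8 kcal/mol; the pair's order holds: the methoxy member has the lower barrier in electronic energy and in free energy.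

How often such an estimate holds was counted on some computed cases of the class; for further cases it may hold less often.

Outside that comparison, on the same geometries, the more reliable ωB97M-V/def2-TZVP gives electronic barriers of 37.3 kcal/mol for the tert-butyl member and 34.6 kcal/mol for the methoxy member.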